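`Br[C:6]([CH:7]=[CH2:4])=[CH2:5].C/[N:9]=[CH:2]/c1cccc(F)c1`

Bromine sits on C6, the inner diene carbon bonded to the methylene end C5, and hydrogen alone sits on C7, which is bonded to the other methylene end C4. In the partner, N9 bears a methyl group, and C2 bears one hydrogen and a phenyl ring with fluorine in the meta position. The step as drawn is `Br[C:6]([CH:7]=[CH2:4])=[CH2:5].C/[N:9]=[CH:2]/c1cccc(F)c1>>C[N:9]1[CH2:4][CH:7]=[C:6](Br)[CH2:5][C@H:2]1c1cccc(F)c1`. As drawn, from left to right, this step is a hetero-Diels-Alder reaction of a diene with a heterodienophile.

Which bonds change? Comparing both sides, C5-C2 forms and C4-N9 forms, so a six-membered ring closes through N9, C4, C7, C6, C5 and C2. C6-C7 rises to a double bond, while C5-C6, C7-C4 and C2-N9 each drop to a single bond. Bromine stays on C6, and the aryl ring stays on C2.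

Where do the structures come from? The saddle point and the minima on both sides were optimised at B3LYP-D3(BJ)/def2-SVP, and every other level here is a single point on those structures. At the saddle point the reacting atoms form a ring of six atoms, and the shape is endo.

How high is the barrier on those structures, and how far does the number differ from level to level? What follows is electronic energy at B3LYP-D3(BJ)/def2-SVP in the gas phase, with each barrier counted from the separated molecules, wherever nothing else is named. At the geometry's own level, the calculation finds a 15.8 kcal/mol barrier at B3LYP-D3(BJ)/def2-SVP in the gas phase, in electronic energy, above the separated molecules.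

What comes of a change of basis set alone? That single point yields a 16.8 kcal/mol barrier at B3LYP-D3(BJ)/6-31G(d)//B3LYP-D3(BJ)/def2-SVP in the gas phase, in electronic energy, above the separated molecules.

And a change of both functional and basis set? This single point yields a 22.9 kcal/mol barrier at ωB97M-V/def2-TZVP//B3LYP-D3(BJ)/def2-SVP in the gas phase, in electronic energy, above the separated molecules.

What reaction energy belongs to the drawn step? The geometry's own level assigns it a reaction energy of -32.0 kcal/mol at B3LYP-D3(BJ)/def2-SVP in the gas phase, in electronic energy, between the separate, relaxed molecules of the two sides. The two single-point levels assign it a reaction energy of -31.5 kcal/mol at B3LYP-D3(BJ)/6-31G(d)//B3LYP-D3(BJ)/def2-SVP in the gas phase, in electronic energy, between the separate, relaxed molecules of the two sides and a reaction energy of -33.7 kcal/mol at ωB97M-V/def2-TZVP//B3LYP-D3(BJ)/def2-SVP in the gas phase, in electronic energy, between the separate, relaxed molecules of the two sides.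

How far does each single-point barrier stand from the geometry's own level? With B3LYP-D3(BJ)/def2-SVP as the reference, B3LYP-D3(BJ)/6-31G(d)//B3LYP-D3(BJ)/def2-SVP moves the barrier, counted from the separated molecules, by no more than 1.0 kcal/mol, in electronic energy in the gas phase: the two values count as about the same. For the remaining level, with B3LYP-D3(BJ)/def2-SVP as the reference, ωB97M-V/def2-TZVP//B3LYP-D3(BJ)/def2-SVP gives a barrier, counted from the separated molecules, that is 7.1 kcal/mol higher, in electronic energy in the gas phase.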